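Which bonds are made and broken in the step `[CH3:6][OH:3].CC(C)C[C:9](C1CC1)=[O:1]>>[CH2:6]=[O:3].CC(C)C[C@@H:9](C1CC1)[OH:1]`, and what stands at the reacting atoms?

As drawn, from left to right, this step is an uncatalysed transfer of two hydrogens from an alcohol to a carbonyl group.

Two bonds have to form, H6-C9 and H3-O1, and two have to break, H6-C6 and O3-H3. The alcohol is methanol, `[CH3:6][OH:3]`, in which C6 carries H6 and two further hydrogens, and O3 carries H3. The ketone `CC(C)C[C:9](=[O:1])C1CC1` has C9 double-bonded to O1; C9 also bears a cyclopropyl ring of three carbons and an isobutyl group, attached through its methylene carbon. H6 passes from C6 to C9, and H3 passes from O3 to O1. C6-O3 rises to a double bond, which gives formaldehyde, `[CH2:6]=[O:3]`. C9-O1 drops to a single bond, which gives the alcohol `CC(C)C[C@H:9]([OH:1])C1CC1`. In this product O1 carries the former H3, and C9 carries four different substituents: the former H6, O1, the ring and the isobutyl group. The product is drawn with one configuration at C9.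

The level is B3LYP-D3(BJ)/def2-SVP throughout, and the kind of energy is electronic; the geometries are those optimised in the gas phase, and a solvent model enters by single-point energies on them; as its zero a barrier has the separated molecules. For this step a barrier of 24.8 kcal/mol in the gas phase stands beside one of 27.4 kcal/mol in a conductor-like polarizable continuum model of acetonitrile; the shift with the change of medium is +2.6 kcal/mol. Taking the 249 counted steps of the class together, the shifts centre on a median of +2.4 kcal/mol, with eight of ten inside +1.7 kcal/mol to +3.0 kcal/mol; this step belongs to those counted and lies within that span. Should a further step of the class come up, the barrier in the conductor-like model of acetonitrile is estimated as the one in the gas phase plus 2.4 kcal/mol; the margin on that is 0.7 kcal/mol (so far does the span reach from its median); the margin takes up the spread of the shift: how near a continuum model comes to a real solvent is another matter. Carried out on this step, the rule gives 24.8 kcal/mol plus 2.4 kcal/mol, that is 27.2 kcal/mol, and the calculation in the conductor-like model of acetonitrile has 27.4 kcal/mol, so that 0.2 kcal/mol lies between the two, inside the margin; had nothing been added, 2.6 kcal/mol would lie between the two. With the geometries unchanged, a better level, ωB97M-V/def2-TZVP, gives this step a gas-phase barrier of 34.1 kcal/mol.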